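Before trusting any energy, look at what the drawing itself shows: `C=[C:3](C)[CH2:6][OH:2].NC[CH:7]=[O:1]>>[O:2]=[CH2:6].C=[C:3](C)[CH:7](CN)[OH:1]`. In one molecule on the left, C6 is a methylene carbon that carries the hydroxyl oxygen O2 with its hydrogen H2. C6 is bonded to C3, an alkene carbon that also bears a methyl group and a terminal methylene. In the other molecule, C7 is the aldehyde carbon, double-bonded to O1 and joined to a methylene that bears the amino group.

Which bonds have to change? Comparing the two sides, C3-C7 forms and H2-O1 forms. C6-C3 breaks and O2-H2 breaks. C6-O2 rises to a double bond, and C7-O1 drops to a single bond. At the saddle point the reacting atoms form a ring of six atoms. That saddle point and the minima on both sides were optimised at B3LYP-D3(BJ)/def2-SVP, and every other level here is a single point on those geometries.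

Two things remain open. How high is this barrier at each level? And how far does each number stand from the one at the level that supplied the geometries? The level is B3LYP-D3(BJ)/def2-SVP in the gas phase and the energies are given in electronic energy, unless something else is named; a barrier is counted from the separated molecules.

The starting figure is a barrier of 46.2 kcal/mol in electronic energy above the separated molecules at B3LYP-D3(BJ)/def2-SVP in the gas phase. A sceptic asks next what the same basis set yields with the dispersion term absent from the level's name, and on those same geometries the calculation brings a barrier of 54.2 kcal/mol in electronic energy above the separated molecules at B3LYP/def2-SVP//B3LYP-D3(BJ)/def2-SVP in the gas phase. The two remaining levels share a basis set. One of them yields a barrier of 53.1 kcal/mol in electronic energy above the separated molecules at M06-2X/def2-TZVP//B3LYP-D3(BJ)/def2-SVP in the gas phase. The other yields a barrier of 55.3 kcal/mol in electronic energy above the separated molecules at ωB97M-V/def2-TZVP//B3LYP-D3(BJ)/def2-SVP in the gas phase.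

What of the two ends of the step, taken apart from the saddle point? The geometry's own level has a reaction energy in electronic energy between the separate, relaxed molecules of the two sides at B3LYP-D3(BJ)/def2-SVP in the gas phase that comes to 3.9 kcal/mol. On the same geometries, the next level brings a reaction energy in electronic energy between the separate, relaxed molecules of the two sides at B3LYP/def2-SVP//B3LYP-D3(BJ)/def2-SVP in the gas phase that comes to 6.2 kcal/mol. Then comes a reaction energy in electronic energy between the separate, relaxed molecules of the two sides at M06-2X/def2-TZVP//B3LYP-D3(BJ)/def2-SVP in the gas phase that comes to 4.4 kcal/mol. The series closes with a reaction energy in electronic energy between the separate, relaxed molecules of the two sides at ωB97M-V/def2-TZVP//B3LYP-D3(BJ)/def2-SVP in the gas phase that comes to 4.2 kcal/mol.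

Back to the saddle point: what separates each barrier from the one at the level of the geometries? Going from B3LYP-D3(BJ)/def2-SVP to B3LYP/def2-SVP//B3LYP-D3(BJ)/def2-SVP, in electronic energy in the gas phase, raises the barrier, counted from the separated molecules, by 8.0 kcal/mol. For the next level, going from B3LYP-D3(BJ)/def2-SVP to M06-2X/def2-TZVP//B3LYP-D3(BJ)/def2-SVP, in electronic energy in the gas phase, raises the barrier, counted from the separated molecules, by 7.0 kcal/mol. For the remaining one, going from B3LYP-D3(BJ)/def2-SVP to ωB97M-V/def2-TZVP//B3LYP-D3(BJ)/def2-SVP, in electronic energy in the gas phase, raises the barrier, counted from the separated molecules, by 9.1 kcal/mol.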